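`CS(=O)(=O)/[CH:3]=[CH:7]/[CH:2]=[CH2:6].Clc1ccccc1[CH:4]=[O:8]`

What does exchanging the group on C4 of the aldehyde do to the barrier and to the transition state of its ring closure with the diene `CS(=O)(=O)/[CH:3]=[CH:7]/[CH:2]=[CH2:6]`?

The single change is that group: 2-chlorophenyl in one member, acetoxymethyl in the other. The reaction of the 2-chlorophenyl member is drawn as `CS(=O)(=O)/[CH:3]=[CH:7]/[CH:2]=[CH2:6].Clc1ccccc1[CH:4]=[O:8]>>CS(=O)(=O)[C@H:3]1[CH:7]=[CH:2][CH2:6][O:8][C@@H:4]1c1ccccc1Cl`. The acetoxymethyl member starts from `CC(=O)OC[CH:4]=[O:8]` and ends in `CC(=O)OC[C@H:4]1[C@H:3](S(C)(=O)=O)[CH:7]=[CH:2][CH2:6][O:8]1`, with the diene unchanged. The varied group is bonded directly to C4, the carbonyl carbon, and C3-C4 forms at that atom. O8, the carbonyl oxygen next to C4, is the site where C6-O8 forms. The two new bonds close a ring of six atoms: C3, C7, C2, C6, O8 and C4. In the same step C7-C2 rises to a double bond, and C3-C7, C2-C6 and C4-O8 each drop to a single bond. The change therefore sits on an atom that gains a bond. How high is the barrier with each group, and where does each step end?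

For the energies, energies are given in electronic energy at ωB97M-V/def2-TZVP//B3LYP-D3(BJ)/def2-SVP in the gas phase and a barrier is counted from the separated molecules, unless something else is named. Each member's transition state is the exo one; the endo paths are not compared here. With the two groups in place, going from the 2-chlorophenyl member to the acetoxymethyl member lowers the barrier in electronic energy above the separated molecules at ωB97M-V/def2-TZVP//B3LYP-D3(BJ)/def2-SVP in the gas phase by 4.5 kcal/mol, from 26.2 kcal/mol to 21.7 kcal/mol.

For the bonds, by bond order is meant the Wiberg bond order in the IAO basis, at B3LYP-D3(BJ)/def2-SVP. How far has each new bond come at each transition state? C3-C4 stands on the changed carbon and is the bond to look at now. The share of its change in bond order that C3-C4 has made at the transition state of the 2-chlorophenyl member, 36%, is smaller than that at the transition state of the acetoxymethyl member, 46%. Then comes C6-O8, at the oxygen: the share of its change in bond order that C6-O8 has made at the transition state of the acetoxymethyl member, 43%, is smaller than that at the transition state of the 2-chlorophenyl member, 49%. Within the acetoxymethyl structure alone, at the transition state of the acetoxymethyl member, C3-C4 and C6-O8 are about equally far along. Now the two new bonds as a pair: the mean share of their change in bond order that the two forming bonds have made at the transition state of the 2-chlorophenyl member, 43%, and that at the transition state of the acetoxymethyl member, 44%, are about the same.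

How evenly do the two bonds change in each structure? The synchronicity at the transition state of the acetoxymethyl member, 0.97, is larger than that at the transition state of the 2-chlorophenyl member, 0.85. And where does the saddle point lie on the path? The transition state is central in both members.

Each step ends in its ring, and the calculation sets the two products against their starting molecules: the reaction energy in electronic energy between the separate, relaxed molecules of the two sides at ωB97M-V/def2-TZVP//B3LYP-D3(BJ)/def2-SVP in the gas phase for the 2-chlorophenyl member, -26.9 kcal/mol, is higher than that for the acetoxymethyl member, -31.2 kcal/mol. The same two members can be read once more at the geometry's own level: the barrier in electronic energy above the separated molecules at B3LYP-D3(BJ)/def2-SVP in the gas phase for the 2-chlorophenyl member, 17.9 kcal/mol, is higher than that for the acetoxymethyl member, 11.9 kcal/mol.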